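Student: What happens to this bicyclic compound along its reaction path, and how high is the barrier?

Tutor: Take the step as drawn: `C[C@@]1(C2CC2)C[C@H:8]2[CH:1]=[CH:9][C@@H:7]1[C:3](=O)[O:6]2>>O=[C:3]=[O:6].C[C@@]1(C2CC2)C[CH:8]=[CH:1][CH:9]=[CH:7]1`. On the left, C7 carries the carbonyl carbon C3 and stands next to the quaternary carbon with its methyl and cyclopropyl groups. C8 carries the ring oxygen O6 and stands next to a methylene group. C1 and C9 share the double bond that links C8 to C7. As drawn, from left to right, this step is a retro-Diels-Alder loss of carbon dioxide from the bicyclic adduct of a 2-pyrone and an alkene. Two bonds break, C7-C3 and C8-O6. C3 and O6 leave in carbon dioxide, and the remaining six-membered ring carries a diene. C1-C8, C7-C9 and C3-O6 rise to double bonds, and C9-C1 drops to a single bond.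

From these structures the forecaster reasoned that both bonds would break in one stage with no intermediate. It reasoned that the carbon-oxygen bond should be the weaker one, and it argued, mistakenly, that the oxygen lone pairs should help carry a partial positive charge at C8; in fact O6 is the leaving atom, and it is the neighbouring C9-C1 double bond that can spread such a charge. On the forecaster's reasoning, C8-O6 should therefore stretch first, and C7-C3 should lag. The forecaster expected a strongly exothermic reaction, and it concluded that the transition state should be early. It judged the height of the barrier from comparable bridged lactones.

Now to the calculation. For everything below, the level is B3LYP-D3(BJ)/def2-SVP in the gas phase, the energies are given in electronic energy and a barrier is counted from the minimum at the reactant end of the path, unless something else is named. Throughout, by bond order is meant the Wiberg bond order in the IAO basis, by charge the IAO charge.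

Look to C7-C3 and C8-O6 on the climb: the point at 4% of the stretch of the path in which the bonds change has an electronic energy at B3LYP-D3(BJ)/def2-SVP in the gas phase of 8.3 kcal/mol above the minimum at the reactant end of the path, with 1.53 Å for C7-C3 (bond order 0.92), 1.65 Å for C8-O6 (0.80).

Where does the transition state lie? The transition state comes at 51% of the stretch of the path in which the bonds change. The blind forecast that the transition state would be early does not hold: judged by how far the bond changes have come at the transition state, 53% on average (under 40% early, over 60% late), the transition state is central; the per cent of the stretch says where it lies on the way, which is another measure.

How high is the barrier? The calculation gives a barrier that comes to 38.3 kcal/mol above the minimum at the reactant end of the path, in electronic energy at ωB97M-V/def2-TZVP//B3LYP-D3(BJ)/def2-SVP in the gas phase. The path's own energies give a barrier that comes to 31.6 kcal/mol above the minimum at the reactant end of the path, in electronic energy at B3LYP-D3(BJ)/def2-SVP in the gas phase. The blind forecast of 33.0 kcal/mol for the barrier in electronic energy above the minimum at the reactant end of the path at B3LYP-D3(BJ)/def2-SVP in the gas phase came out 1.4 kcal/mol too high, which counts as a hit.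

Do C7-C3 and C8-O6 change together or one after the other? The blind forecast that C8-O6 would change before C7-C3 along the path holds: along the path C7-C3 lags behind C8-O6. Bond by bond, C8-O6 is half changed at 38% of the stretch of the path in which the bonds change, and C7-C3 is half changed at 60% of that stretch. At the saddle point itself, at the transition state, C8-O6 is further along than C7-C3.

How many stages does the path have? The blind forecast that the path would run in one stage holds: the path has a single stage.

Look once again at C7-C3 and C8-O6 beyond the transition state: the point at 99% of the stretch of the path in which the bonds change has an electronic energy at B3LYP-D3(BJ)/def2-SVP in the gas phase of 10.8 kcal/mol above the minimum at the reactant end of the path, with 2.35 Å for C7-C3 (bond order 0.09), 2.55 Å for C8-O6 (0.02).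

At 99% of that stretch the path is not yet at its end: the energy there lies 17.9 kcal/mol above the minimum at the product end of the path. The step has a reaction energy of -7.1 kcal/mol between the minima at the two ends of the path, in electronic energy at B3LYP-D3(BJ)/def2-SVP in the gas phase.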